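The forecaster's first thought on seeing the structures was that a sigma bond would have to add across a double bond through a ring with no favourable orbital arrangement. Let us put the two reactants on the board, `C/[CH:7]=[CH:5]\N` and `[H]/N=[C:6](\C)[O:1]O`, and the product next to them, `[H]/N=[C:6](/C)[C@H:5](N)[C@H:7](C)[O:1]O`. What we can read off the drawings is plain enough. C6 carries a methyl group, the imine nitrogen and O1, and O1 carries the hydroxyl oxygen. C5 bears the amino group and C7 bears a methyl group. Between the reactant side and the product, C6-C5 forms, O1-C7 forms, C6-O1 breaks, and C5-C7 drops to a single bond. The reacting atoms close a ring of four atoms at the transition state.

From that orbital argument the forecaster expected a high barrier. The forecaster reasoned that the polarity would be mismatched as well. In the forecaster's view C7 should be the nucleophilic end of the alkene partner, and it reasoned that C7 would naturally go to C6. It thought that the bonding asked for here would pair the atoms the other way round. The forecaster argued that some help could come from positive character at C6 next to the imine nitrogen as O1 leaves, but it thought that positive charge on C7 would find no support from the amino group. The forecaster concluded that the mismatch would keep the barrier high.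

On the position of the transition state, the forecaster reasoned that a pi bond and a conjugated carbon-oxygen bond would be traded for two sigma bonds. It expected the energy released to be limited, and it inferred that the transition state should be central. For the geometry, the forecaster assumed that the breaking bond C6-O1 would be well stretched. It expected the oxygen transfer to be the slower partner of the two forming bonds, so that O1-C7 should be long at the transition state.

Bond orders (Wiberg, IAO basis) and IAO charges are ours, at B3LYP-D3(BJ)/def2-SVP on the geometries of the RGD1 data set. The saddle point and the energies are that set's own: electronic energies at B3LYP-D3/TZVP in the gas phase, each side as the set optimised it, each molecule on its own. The set assigned the saddle point to this reaction with a trained classifier, and it reports no path followed from it at a DFT level.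

We begin with the geometry of the four-membered ring. The optimised saddle point has a C6-C5 distance of 2.02 Å at the transition state. For the oxygen transfer we find an O1-C7 distance of 1.86 Å. The forecast of 2.15 Å for O1-C7 came out 0.29 Å too long. The bond that breaks comes next on the board, with a C6-O1 distance of 1.75 Å. On that stretch: the forecast of 1.95 Å for C6-O1 came out 0.20 Å too long.

Now the bond orders around the ring. For the two forming bonds, the bond order of C6-C5 at the transition state, 0.45, and that of O1-C7, 0.43, are about the same. The breaking bond shows a bond order of 0.50 for C6-O1 at the transition state, and the former double bond shows a bond order of 1.28 for C5-C7. As shares of each bond's change, C6-C5 has made 47% of its change in bond order, and O1-C7 has made 46% of its change in bond order. C6-O1 has made 54% of its change in bond order. Over the ring as a whole, the three forming and breaking bonds have made 49% of their change in bond order on average. Where that places the saddle point between the two sides: the blind forecast that the transition state would be central holds: the saddle point is central.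

The energies remain. In the calculation the two sides are separated by a -8.8 kcal/mol reaction energy. For the way back we write down a reverse barrier above the product that comes to 69.6 kcal/mol. In the forward direction the saddle point stands for a barrier of 60.8 kcal/mol above the separate reactants. As for that height, the blind forecast of 68.0 kcal/mol for the barrier came out 7.2 kcal/mol too high.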